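Let us begin with what the forecaster had on the board: the two structures, the bonds that change, the level, the medium and the question asked, and no number from the calculation at all. We write the step out in full: `Clc1ccccc1[N:4]=[N+:8]=[N-:3].c1coc([C:1]#[CH:5])c1>>Clc1ccccc1-[n:4]1[n:8][n:3][cH:5][c:1]1-c1ccco1`.

As drawn, from left to right, this step is a 1,3-dipolar cycloaddition of an azide to an alkyne.

Partner A is `[N-:3]=[N+:8]=[N:4]c1ccccc1Cl`, which bears N3, N4 and N8, and partner B is `[CH:5]#[C:1]c1ccco1`, which bears C1 and C5.

Reading the drawing, we see the chlorinated ring on N4 and the furan ring on C1. C5 carries a hydrogen, N3 stands at the open end of the azide chain, and N8 sits between N3 and N4. Two bonds form, N4-C1 and N3-C5.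

Now let us walk through the forecaster's reasoning. The forecaster reasoned that the ortho chlorine would twist the aryl ring out of conjugation and slightly raise the reactivity of the azide. It thought that donation from the furan ring would slightly narrow the gap to the azide's electrophilic orbital. The forecaster concluded that the barrier should sit a little below that of plain phenyl azide with phenylacetylene. For the geometry, it pictured both new bonds forming in one transition state with unequal progress. The forecaster expected N4-C1 to stay longer than N3-C5 because it would join the two substituted atoms. The forecaster pictured the transition state as central, with both new bonds substantially developed at the saddle.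

Now we turn to the calculation and ask how high the barrier stands. Unless the sentence names something else, read every energy as enthalpy at ωB97M-V/def2-TZVP on geometries from B3LYP-D3(BJ)/def2-SVP in the gas phase and every barrier as measured from the complex of the two partners. On the geometries optimised at B3LYP-D3(BJ)/def2-SVP, the saddle point's and those of the minima on both sides, the barrier in enthalpy above the complex of the two partners in the gas phase comes to 18.8 kcal/mol at B3LYP-D3(BJ)/def2-SVP, 14.5 kcal/mol at B3LYP/6-31G(d), 17.9 kcal/mol at PBE0-D3(BJ)/def2-SVP, 23.9 kcal/mol at ωB97X-D/def2-TZVP and 22.6 kcal/mol at ωB97M-V/def2-TZVP. The blind forecast of 24.0 kcal/mol for the barrier in enthalpy above the complex of the two partners at ωB97M-V/def2-TZVP//B3LYP-D3(BJ)/def2-SVP in the gas phase was 1.4 kcal/mol too high, which counts as a hit.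

Beyond the saddle point the path runs on to the product, with a -64.9 kcal/mol reaction energy at ωB97M-V/def2-TZVP//B3LYP-D3(BJ)/def2-SVP in the gas phase, in enthalpy, between the minima at the two ends of the path. Along the path the bonds change in one stage.

Let us go back to the saddle point and put its geometry on the board, taking one forming bond at a time. The optimised structure has N4-C1 measuring 2.30 Å at the transition state. The forecast of 2.30 Å for N4-C1 was exactly right, which counts as a hit. At the other end of the azide we find N3-C5 measuring 2.04 Å. The forecast of 2.15 Å for N3-C5 was 0.11 Å too long, which counts as a hit. For scale, the finished ring has N4-C1 measuring 1.37 Å at the product end of the path and N3-C5 measuring 1.36 Å.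

Lengths are one measure, and electrons give us another. By bond order is meant the Wiberg bond order in the IAO basis, by charge the IAO charge, at B3LYP-D3(BJ)/def2-SVP. The two new contacts stand at an N4-C1 bond order of 0.21 at the transition state and an N3-C5 bond order of 0.37. Inside the partners, the calculation has an N8-N3 bond order of 2.08 and a C1-C5 bond order of 2.44.

What happens to the charges on the reacting atoms? On the azide side we set -0.25 e on N4 at the reactant end of the path beside -0.19 e on N4 at the transition state. On the alkyne side we set -0.20 e on C5 at the reactant end of the path beside -0.18 e on C5 at the transition state.

How much charge crosses between the partners? Partner A has taken up 0.04 e of charge at the transition state, and partner B has given up 0.04 e of charge at the transition state.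

Where do the frontier orbitals lie? For the azide we have the HOMO of partner A at -6.4 eV at B3LYP-D3(BJ)/def2-SVP and the LUMO of partner A at -1.3 eV at B3LYP-D3(BJ)/def2-SVP. For the alkyne we have the HOMO of partner B at -6.2 eV at B3LYP-D3(BJ)/def2-SVP and the LUMO of partner B at -0.9 eV at B3LYP-D3(BJ)/def2-SVP. Pairing them across the two molecules, the gap from the HOMO of partner A to the LUMO of partner B at B3LYP-D3(BJ)/def2-SVP, 5.6 eV, is larger than the gap from the HOMO of partner B to the LUMO of partner A at B3LYP-D3(BJ)/def2-SVP, 4.9 eV.

That leaves the position of the saddle point along the path, so how far have the forming bonds come? N4-C1 has made 18% of its change in bond order at the transition state, and N3-C5 has made 27% of its change in bond order. The two forming bonds have made 22% of their change in bond order on average, with a synchronicity of 0.79 at the transition state. The blind forecast that the transition state would be central does not hold: the saddle point is early.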